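`COC(=O)C[C:5]1=[CH:8][CH2:3]S[CH2:9]1`

The five-membered ring of the reactant has a sulfur atom flanked by two saturated carbons, C3 and C9, each bearing two hydrogens. C3 is bonded to C8 and C9 to C5, and C8 and C5 share the ring double bond. C8 bears one hydrogen, while C5 carries a methylene group that leads to a methyl ester.

The reaction as drawn is `COC(=O)C[C:5]1=[CH:8][CH2:3]S[CH2:9]1>>COC(=O)C[c:5]1[cH:8][cH:3]s[cH:9]1.[H][H]`.

The step drawn here, read from left to right, is a loss of dihydrogen from a five-membered ring (a 1,4-elimination across the ring).

Read from the drawing, C3-H3 and C9-H9 break and H3-H9 forms. In the ring, C3-C8 and C5-C9 gain double-bond character and C8-C5 drops to a single bond.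

The forecaster reasoned that two strong carbon-hydrogen bonds must weaken substantially while the bond between the hydrogens is still poorly formed. It pictured a compact arrangement forced on two hydrogens lying across the ring from each other. It expected the emerging thiophene ring to give some stabilisation along the path. The sulfur lone pairs were expected to help delocalise the electron shift. The remote ester-bearing methylene group should have only a small effect. For the reaction energy, the forecaster reasoned that two carbon-hydrogen bonds are traded for one bond between the hydrogens, a new carbon-carbon pi bond and the stabilisation of the thiophene ring. It expected the balance to be slightly uphill.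

Energies are given in electronic energy at ωB97M-V/def2-TZVP//B3LYP-D3(BJ)/def2-SVP in the gas phase and a barrier is counted from the reactant at its lowest located minimum, unless something else is named.

In the calculation the saddle point defines a 63.6 kcal/mol barrier at ωB97M-V/def2-TZVP//B3LYP-D3(BJ)/def2-SVP in the gas phase, in electronic energy, above the reactant at its lowest located minimum.

The blind forecast of 42.0 kcal/mol for the barrier in electronic energy above the reactant at its lowest located minimum at ωB97M-V/def2-TZVP//B3LYP-D3(BJ)/def2-SVP in the gas phase turned out 21.6 kcal/mol too low.

With zero-point energy the count reaches a 59.1 kcal/mol barrier at ωB97M-V/def2-TZVP//B3LYP-D3(BJ)/def2-SVP in the gas phase, in electronic energy with zero-point energy, above the reactant at its lowest located minimum. The next kind of energy brings a 58.6 kcal/mol barrier at ωB97M-V/def2-TZVP//B3LYP-D3(BJ)/def2-SVP in the gas phase, in enthalpy, above the reactant at its lowest located minimum. Free energy then comes to a 59.6 kcal/mol barrier at ωB97M-V/def2-TZVP//B3LYP-D3(BJ)/def2-SVP in the gas phase, in free energy (harmonic, 1 atm), above the reactant at its lowest located minimum. A change of standard state gives a 59.6 kcal/mol barrier at ωB97M-V/def2-TZVP//B3LYP-D3(BJ)/def2-SVP in the gas phase, in free energy (harmonic, 1 M), above the reactant at its lowest located minimum.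

The treatment of low modes after Grimme places each vibration's entropy between that of a harmonic oscillator and that of a free rotor, the closer to the rotor the softer the vibration, and it keeps zero-point energy and enthalpy harmonic. Under this treatment the calculation has a 59.6 kcal/mol barrier at ωB97M-V/def2-TZVP//B3LYP-D3(BJ)/def2-SVP in the gas phase, in free energy (low modes after Grimme, 1 atm), above the reactant at its lowest located minimum. The corresponding entry for the other standard state is a 59.6 kcal/mol barrier at ωB97M-V/def2-TZVP//B3LYP-D3(BJ)/def2-SVP in the gas phase, in free energy (low modes after Grimme, 1 M), above the reactant at its lowest located minimum.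

Another starting point is the end of the path itself, from which the count yields a 63.1 kcal/mol barrier at ωB97M-V/def2-TZVP//B3LYP-D3(BJ)/def2-SVP in the gas phase, in electronic energy, above the minimum at the reactant end of the path.

The step ends with a 14.4 kcal/mol reaction energy at ωB97M-V/def2-TZVP//B3LYP-D3(BJ)/def2-SVP in the gas phase, in electronic energy, between the minima at the two ends of the path. The geometry method gives a 14.0 kcal/mol reaction energy at B3LYP-D3(BJ)/def2-SVP in the gas phase, in electronic energy, between the minima at the two ends of the path. The separated products give a 16.4 kcal/mol reaction energy at ωB97M-V/def2-TZVP//B3LYP-D3(BJ)/def2-SVP in the gas phase, in electronic energy, between the separate, relaxed molecules of the two sides.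

The blind forecast of 3.0 kcal/mol for the reaction energy in electronic energy between the separate, relaxed molecules of the two sides at ωB97M-V/def2-TZVP//B3LYP-D3(BJ)/def2-SVP in the gas phase turned out 13.4 kcal/mol too low.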